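`COC(OC)[C@:7]12[CH:1]=[CH:8][C@H:6]([CH:5]=[CH:10]1)[CH2:4][CH2:11]2`

Two bonds have to break in this step, C7-C11 and C6-C4, and none is drawn as forming: `COC(OC)[C@:7]12[CH:1]=[CH:8][C@H:6]([CH:5]=[CH:10]1)[CH2:4][CH2:11]2>>COC(OC)[c:7]1[cH:1][cH:8][cH:6][cH:5][cH:10]1.[CH2:4]=[CH2:11]`. C7 and C6 are the bridgehead carbons, and C7 carries the carbon with the two methoxy groups. C4 and C11 are the two methylene carbons of the bridge between them. Once both bonds are gone, those two carbons leave as `[CH2:4]=[CH2:11]`, and C4-C11 rises to a double bond. The six carbons C7, C1, C8, C6, C5 and C10 stay behind as a benzene ring, and the carbon with the two methoxy groups stays on C7.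

The step drawn here, read from left to right, is a retro-Diels-Alder loss of an alkene from a bicyclooctadiene to an arene.

Anyone planning to use this step wants to ask two things. How high is the barrier to losing that bridge? And when a barrier gets quoted, how much of the number belongs to the level chosen? There is a third question for the balance of the step: what does the reaction energy come to, level by level?

The saddle point and the minima on both sides were optimised at B3LYP-D3(BJ)/def2-SVP, and every other level here is a single point on those geometries. Unless something else is named, an energy here is an electronic energy at B3LYP-D3(BJ)/def2-SVP in the gas phase, and a barrier is counted from the reactant at its lowest located minimum. For the geometry's own level, the calculation has a 28.1 kcal/mol barrier in electronic energy above the reactant at its lowest located minimum at B3LYP-D3(BJ)/def2-SVP in the gas phase. For the balance of the step there is a reaction energy in electronic energy between the separate, relaxed molecules of the two sides at B3LYP-D3(BJ)/def2-SVP in the gas phase that comes to -3.6 kcal/mol.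

The first single point on the same structures arrives at a 28.5 kcal/mol barrier in electronic energy above the reactant at its lowest located minimum at B3LYP/6-31G(d)//B3LYP-D3(BJ)/def2-SVP in the gas phase. The balance of the step here is a reaction energy in electronic energy between the separate, relaxed molecules of the two sides at B3LYP/6-31G(d)//B3LYP-D3(BJ)/def2-SVP in the gas phase that comes to -12.5 kcal/mol. In direct terms, set against B3LYP-D3(BJ)/def2-SVP, B3LYP/6-31G(d)//B3LYP-D3(BJ)/def2-SVP moves the barrier, counted from the reactant at its lowest located minimum, by 0.4 kcal/mol, which counts as about the same, both in electronic energy in the gas phase.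

The next single point comes with a 32.4 kcal/mol barrier in electronic energy above the reactant at its lowest located minimum at M06-2X/6-311+G(d,p)//B3LYP-D3(BJ)/def2-SVP in the gas phase, and its balance is a reaction energy in electronic energy between the separate, relaxed molecules of the two sides at M06-2X/6-311+G(d,p)//B3LYP-D3(BJ)/def2-SVP in the gas phase that comes to 0.3 kcal/mol. Set against B3LYP-D3(BJ)/def2-SVP, M06-2X/6-311+G(d,p)//B3LYP-D3(BJ)/def2-SVP raises the barrier, counted from the reactant at its lowest located minimum, by 4.4 kcal/mol, both in electronic energy in the gas phase.

The third single point yields a 35.0 kcal/mol barrier in electronic energy above the reactant at its lowest located minimum at ωB97X-D/6-311+G(d,p)//B3LYP-D3(BJ)/def2-SVP in the gas phase, alongside a reaction energy in electronic energy between the separate, relaxed molecules of the two sides at ωB97X-D/6-311+G(d,p)//B3LYP-D3(BJ)/def2-SVP in the gas phase that comes to -0.1 kcal/mol. Set against B3LYP-D3(BJ)/def2-SVP, ωB97X-D/6-311+G(d,p)//B3LYP-D3(BJ)/def2-SVP raises the barrier, counted from the reactant at its lowest located minimum, by 6.9 kcal/mol, both in electronic energy in the gas phase.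

That functional appears twice more, each time with another basis set, and the question stays the same: how high, and what balance? With ωB97X-D/def2-SVP the calculation reaches a 36.8 kcal/mol barrier in electronic energy above the reactant at its lowest located minimum at ωB97X-D/def2-SVP//B3LYP-D3(BJ)/def2-SVP in the gas phase, beside a reaction energy in electronic energy between the separate, relaxed molecules of the two sides at ωB97X-D/def2-SVP//B3LYP-D3(BJ)/def2-SVP in the gas phase that comes to 3.6 kcal/mol. Set against B3LYP-D3(BJ)/def2-SVP, ωB97X-D/def2-SVP//B3LYP-D3(BJ)/def2-SVP raises the barrier, counted from the reactant at its lowest located minimum, by 8.7 kcal/mol, both in electronic energy in the gas phase.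

The final single point comes to a 34.6 kcal/mol barrier in electronic energy above the reactant at its lowest located minimum at ωB97X-D/def2-TZVP//B3LYP-D3(BJ)/def2-SVP in the gas phase, beside a reaction energy in electronic energy between the separate, relaxed molecules of the two sides at ωB97X-D/def2-TZVP//B3LYP-D3(BJ)/def2-SVP in the gas phase that comes to -1.9 kcal/mol. Set against B3LYP-D3(BJ)/def2-SVP, ωB97X-D/def2-TZVP//B3LYP-D3(BJ)/def2-SVP raises the barrier, counted from the reactant at its lowest located minimum, by 6.6 kcal/mol, both in electronic energy in the gas phase.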